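`C[C:5](=[CH2:7])[N-:2][N+:3]#[C:4]c1ccccc1F>>C[C:5]1=[N:2][N:3]=[C:4](c2ccccc2F)[CH2:7]1`

`C[C:5](=[CH2:7])[N-:2][N+:3]#[C:4]c1cccc(F)c1>>C[C:5]1=[N:2][N:3]=[C:4](c2cccc(F)c2)[CH2:7]1`

Each of the two reactions drawn here, read from left to right, is a 1,5-electrocyclisation of an N-vinyl nitrile imine. The 2-fluorophenyl member and the 3-fluorophenyl member share the same five-atom chain: a methylene end C7, double-bonded to C5, which carries a methyl group; then N2 with the formal negative charge, N3 with the formal positive charge, and C4, triple-bonded to N3 and carrying a fluorinated phenyl ring. Between the ends of this chain one new bond forms, C4-C7, and no bond is drawn as broken. In the same step N2-C5 rises to a double bond and C5-C7 drops to a single bond, while C4-N3 is drawn as a double bond in the product. The one group that differs is the fluorine, which stands on neither a reacting atom nor a neighbour of one. In the 2-fluorophenyl member it sits on the ring carbon adjacent to the one bonded to C4; in the 3-fluorophenyl member one ring carbon lies between those two. Each product is a neutral five-membered ring of C4, N3, N2, C5 and C7, with the aryl ring on C4 and the methyl group on C5.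

The numbers compared are electronic energies at B3LYP-D3(BJ)/def2-SVP; the zero of both barriers is the reactant at its lowest located minimum; gaps of 1.0 kcal/mol or less are left uncalled; no structure is optimised anew in the solvent model: the geometries are the gas-phase ones. The 2-fluorophenyl member comes to a barrier of 18.5 kcal/mol in the gas phase, the 3-fluorophenyl member to one of 17.2 kcal/mol; between the two lies a gap of 1.3 kcal/mol, the 3-fluorophenyl member being the lower. In a conductor-like polarizable continuum model of acetonitrile the barrier is 17.2 kcal/mol for the 2-fluorophenyl member and 16.6 kcal/mol for the 3-fluorophenyl member; the gap, 0.6 kcal/mol, is too close to call. The 2-fluorophenyl member's barrier moves by -1.3 kcal/mol from the gas phase to the conductor-like model of acetonitrile, the 3-fluorophenyl member's by -0.6 kcal/mol; the 3-fluorophenyl member's barrier less the 2-fluorophenyl member's makes a gap of -1.3 kcal/mol before the change and of -0.6 kcal/mol after, a move of 0.7 kcal/mol. For the 86 pairs counted in this class, which 59 reactions make up, the sizes of the moves have these medians: 0.5 kcal/mol for a barrier, 0.4 kcal/mol for a gap; for eight of ten gaps the move is 0.7 kcal/mol or less; of the 41 pairs whose gap is called in the gas phase, the order in the conductor-like model of acetonitrile is the same in 29, the reverse in none and too close to call in 12; this pair is among those counted. If a further pair of this class is in question, carry the gap over from the gas phase to the conductor-like model of acetonitrile unchanged and allow 0.7 kcal/mol, which covers eight cases of ten; a single barrier moves further, though by less than twice as much: 0.5 kcal/mol in the median against 0.4 kcal/mol; how true the continuum model is lies outside these numbers. With 0.7 kcal/mol, the move of this pair's gap lies within the allowance of 0.7 kcal/mol; the pair's order, called in the gas phase, comes too close to call in the conductor-like model of acetonitrile.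

How often such an estimate holds was counted on some computed cases of the class; for further cases it may hold less often.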